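To read off the bonds that have to be made and broken, by their atom labels, start from the drawing: `COC[C@H:6]1[CH2:4][C:5](c2ccccc2)=[N:2]1>>COC/[CH:6]=[N:2]\[C:5](c1ccccc1)=[CH2:4]`. The starting material is a ring of four atoms, three carbons and one nitrogen, with a carbon-nitrogen double bond inside the ring and no formal charge anywhere. Going round it once: C5 carries the phenyl group and is double-bonded to N2; N2 has no hydrogen or group of its own and is single-bonded to C6; C6 bears one hydrogen and a methoxymethyl group and is drawn as a stereocentre; C4 is a plain methylene that closes the ring between C6 and C5. In the reaction, C4-C6 breaks and the ring opens into a chain, with no new connection between atoms. N2-C6 rises to a double bond, C4-C5 rises to a double bond, and C5-N2 drops to a single bond. In the open-chain product, C4 is a terminal methylene, C6 is a carbon double-bonded to nitrogen, and the stereocentre is gone. We have computed 46 reactions of this reaction's class ourselves and counted them into a card (a summary in numbers, counted over reactions of one class); as drawn, each of them is a four-electron ring opening of a 1-azetine; all of them start from a 1-azetine with a methoxy or phenyl group at position 2 and a group at position 4, or a 4-methyl-1-azetine with a second group at position 4; of each the card counts the path that forms the new carbon-nitrogen double bond in the (Z) form. At ωB97M-V/def2-TZVP//B3LYP-D3(BJ)/def2-SVP in the gas phase, all energies are electronic; a barrier counts from the minimum at the reactant end of the path. The card's barriers have a median of 37.6 kcal/mol; eight of ten lie between 35.7 kcal/mol and 41.6 kcal/mol. Estimating each member by the median of all the others gives a mean absolute error of 1.8 kcal/mol, and 65% of the members come out within two kcal/mol. Made without this reaction, the estimate is 37.6 kcal/mol. Computed for this reaction itself, the barrier is 41.4 kcal/mol. Held against the range that eight in ten of the card's barriers fill, this barrier lies inside it. The estimate missed by 3.8 kcal/mol, too low; that is larger than the card's mean error of 1.8 kcal/mol. At the saddle point, C4-C6: between 2.15 Å and 2.19 Å in eight of ten of the card's reactions, 2.17 Å by the card's estimate, 2.17 Å in the calculation.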